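Start from the drawing, `N#Cc1cccc([C:7]#[N+:3][CH2-:2])c1.CN(C)[C:4]#[N:5]>>CN(C)[C:4]1=[N:5][CH2:2][N:3]=[C:7]1c1cccc(C#N)c1`, and look at what sits on the reacting atoms. C7 carries a benzene ring, and that ring bears a cyano group meta to C7. C2 is a bare methylene with the formal negative charge, and N3, between C2 and C7, has the formal positive charge. On the other molecule, C4 carries a dimethylamino group and a triple bond to N5. Partner A is `[CH2-:2][N+:3]#[C:7]c1cccc(C#N)c1`, which bears C2, N3 and C7, and partner B is `CN(C)[C:4]#[N:5]`, which bears C4 and N5. The step drawn here, read from left to right, is a 1,3-dipolar cycloaddition of a nitrile ylide to a cyano group. Two bonds have to form, C7-C4 and C2-N5. The product as drawn holds a five-membered ring. C4-N5 and N3-C7 are each drawn triple on the left and double on the right.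

What does the transition state look like? The path runs in one stage. The optimised saddle point has a single imaginary frequency of 396i cm-1 and C7-C4 at 2.46 Å and C2-N5 at 2.10 Å at the transition state. At the product end the same two contacts are closed, with a C7-C4 distance of 1.51 Å at the product end of the path and a C2-N5 distance of 1.44 Å.

By bond order is meant the Wiberg bond order in the IAO basis, by charge the IAO charge, at B3LYP-D3(BJ)/def2-SVP. How far has each new bond come? The bond order of C7-C4 at the transition state, 0.23, is smaller than that of C2-N5, 0.32. C7-C4 stands at 22% of its change in bond order at the transition state, and C2-N5 stands at 31% of its change in bond order. The two forming bonds have made 27% of their change in bond order on average, and the transition state is early. The step has a synchronicity of 0.84 at the transition state. What about the bonds already present in the partners? The calculation finds a bond order of 2.50 for C4-N5 at the transition state and a bond order of 1.50 for C2-N3.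

Which partner gives electrons? The frontier orbitals offer two routes, and the gap from the HOMO of partner A to the LUMO of partner B at B3LYP-D3(BJ)/def2-SVP, 6.9 eV, is larger than the gap from the HOMO of partner B to the LUMO of partner A at B3LYP-D3(BJ)/def2-SVP, 4.4 eV. At the saddle point itself, the calculation places a net charge of 0.01 e on partner A at the transition state and a net charge of -0.01 e on partner B at the transition state.

Now the energy, which is what decides whether I care about this step. Here the level is ωB97M-V/def2-TZVP//B3LYP-D3(BJ)/def2-SVP in the gas phase, energies are told in electronic energy and a barrier is measured from the complex of the two partners, save where something else is named. The climb comes out as a barrier of 17.9 kcal/mol above the complex of the two partners, in electronic energy at ωB97M-V/def2-TZVP//B3LYP-D3(BJ)/def2-SVP in the gas phase.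

What does it cost to bend each partner into its shape at the saddle point? In the calculation, the electronic distortion energy of partner A at B3LYP-D3(BJ)/def2-SVP in the gas phase, 18.2 kcal/mol, is larger than that of partner B, 7.7 kcal/mol. The 18.2 kcal/mol of electronic energy to distort partner A, the 7.7 kcal/mol of electronic energy to distort partner B and the electronic interaction energy of -17.9 kcal/mol between them add up to the barrier of 8.0 kcal/mol in electronic energy above the separated molecules at B3LYP-D3(BJ)/def2-SVP in the gas phase.

And where does the step end? The two minima are separated by a reaction energy that comes to -63.6 kcal/mol between the minima at the two ends of the path, in electronic energy at ωB97M-V/def2-TZVP//B3LYP-D3(BJ)/def2-SVP in the gas phase.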